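A forecaster working from the drawing alone could see the structures in `CC[N:2]1CCCC1.[CH3:5][Br:9]>>CC[N+:2]1([CH3:5])CCCC1.[Br-:9]`, the two bonds that change, the level of theory and the medium; it could see no number of the calculation. As drawn, from left to right, this step is a Menshutkin reaction (an amine with an alkyl halide). Partner A is `CC[N:2]1CCCC1`, which bears N2, and partner B is `[CH3:5][Br:9]`, which bears C5 and Br9. Partner A is a five-membered ring with an ethyl group on its nitrogen. In partner B a methyl group carries a bromine atom. The bond N2-C5 forms and the bond C5-Br9 breaks, and Br9 leaves as bromide. The nitrogen of the product bears four carbon substituents and a formal positive charge, and the bromide stands apart with the negative charge.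

The forecaster pictured N2 attacking C5 from the side opposite Br9. The forecaster judged N2 a good nucleophile. The forecaster reasoned that the ring tied back two substituents and that this left the lone pair open. The forecaster thought that C5, as a methyl carbon, was the least hindered electrophile possible. The three hydrogens of C5 were expected to flatten readily. The forecaster judged bromide a good leaving group. The forecaster inferred from these points a single value for the barrier. For the geometry, the forecaster expected C5-Br9 to be clearly stretched and N2-C5 to stay noticeably beyond its final length. The forecaster concluded that the extension of the two bonds pointed to a central transition state.

Now the computed path. The path has a single stage, and the saddle point between its ends carries a single imaginary frequency of 442i cm-1. The optimised structure has an angle N2-C5-Br9 of 179° at the transition state. For the breaking bond, the calculation has C5-Br9 at 1.98 Å at the reactant end of the path and C5-Br9 at 2.33 Å at the transition state. The forecast of 2.45 Å for C5-Br9 is 0.12 Å longer than the calculated value and counts as a hit. For the new bond, the computed path has N2-C5 at 1.50 Å at the product end of the path and N2-C5 at 2.27 Å at the transition state. The forecast of 2.15 Å for N2-C5 is 0.12 Å shorter than the calculated value and counts as a hit.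

The next question is how far each bond has come. Bond orders are Wiberg bond orders in the IAO basis and charges are IAO charges, at B3LYP-D3(BJ)/ma-def2-SVP (with p functions on hydrogen). The two changing bonds carry a bond order of 0.29 for N2-C5 at the transition state and a bond order of 0.60 for C5-Br9. In terms of progress, N2-C5 has made 30% of its change in bond order, and C5-Br9 has made 39% of its change in bond order. On average the two forming and breaking bonds stand at 34% of their change in bond order, and the calculation reports a synchronicity of 0.87 at the transition state. The motion across the saddle point divides as well: N2-C5 makes up 57% of the stretching of the two forming and breaking bonds in the imaginary mode, and C5-Br9 makes up 43% of the stretching of the two forming and breaking bonds in the imaginary mode. The blind forecast that the transition state would be central does not hold: the saddle point is early.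

The atomic charges come next, each beside its value in the reactant. On the nitrogen the calculation sets N2 with a charge of -0.27 e at the reactant end of the path beside N2 with a charge of -0.16 e at the transition state. The bromine shows Br9 with a charge of -0.13 e at the reactant end of the path beside Br9 with a charge of -0.52 e at the transition state. Between the partners, partner A has given up 0.25 e of charge at the transition state, and partner B has taken up 0.25 e of charge at the transition state.

The energies remain. Barriers are counted from the separated molecules; the geometries were optimised in that medium too; unless something else is named they are given in electronic energy with zero-point energy, in a conductor-like polarizable continuum model of acetonitrile, at ωB97X-D/def2-TZVP//B3LYP-D3(BJ)/ma-def2-SVP (with p functions on hydrogen). It takes 0.5 kcal/mol of electronic energy to distort partner A into its transition-state shape at B3LYP-D3(BJ)/ma-def2-SVP (with p functions on hydrogen) in a conductor-like polarizable continuum model of acetonitrile. It takes 14.1 kcal/mol of electronic energy to distort partner B into its transition-state shape at B3LYP-D3(BJ)/ma-def2-SVP (with p functions on hydrogen) in a conductor-like polarizable continuum model of acetonitrile. Against these costs stands an electronic interaction energy of -10.7 kcal/mol between the two distorted partners at the transition state at B3LYP-D3(BJ)/ma-def2-SVP (with p functions on hydrogen) in a conductor-like polarizable continuum model of acetonitrile. The whole step comes out with a -24.4 kcal/mol reaction energy in electronic energy with zero-point energy between the separate, relaxed molecules of the two sides at ωB97X-D/def2-TZVP//B3LYP-D3(BJ)/ma-def2-SVP (with p functions on hydrogen) in a conductor-like polarizable continuum model of acetonitrile. For the climb, the geometry level itself yields a 3.8 kcal/mol barrier in electronic energy above the separated molecules at B3LYP-D3(BJ)/ma-def2-SVP (with p functions on hydrogen) in a conductor-like polarizable continuum model of acetonitrile. The final figure is a 10.8 kcal/mol barrier in electronic energy with zero-point energy above the separated molecules at ωB97X-D/def2-TZVP//B3LYP-D3(BJ)/ma-def2-SVP (with p functions on hydrogen) in a conductor-like polarizable continuum model of acetonitrile. The blind forecast of 22.0 kcal/mol for the barrier in electronic energy with zero-point energy above the separated molecules at ωB97X-D/def2-TZVP//B3LYP-D3(BJ)/ma-def2-SVP (with p functions on hydrogen) in a conductor-like polarizable continuum model of acetonitrile lies 11.2 kcal/mol over the calculated value.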